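The furan `C[c:5]1o[c:8](C)[cH:3][cH:7]1` carries a methyl group on each of C5 and C8, the two ring carbons bonded to the ring oxygen. The thioketone `C[C:2](C1CC1)=[S:4]` has a methyl group and a cyclopropyl group on C2, the carbon double-bonded to S4. The other thioketone of this pair, `COC[C:2](C)=[S:4]`, keeps the methyl group on C2 and has a methoxymethyl group where the cyclopropyl group stood. The furan is the same in both reactions, and so is the methyl group on C2.

Which bonds change? The cyclopropyl member is drawn as `C[c:5]1o[c:8](C)[cH:3][cH:7]1.C[C:2](C1CC1)=[S:4]>>C[C@:5]12O[C@:8](C)([CH:3]=[CH:7]1)[S:4][C@@:2]2(C)C1CC1`, and the methoxymethyl member is drawn in the same way. Two bonds form, C5-C2 and C8-S4. C2-S4 drops to a single bond, C5-C7 and C3-C8 drop to single bonds, and C7-C3 rises to a double bond. In the product the ring oxygen still bridges C5 and C8, and these two carbons are now also linked through C2 and S4. The group that varies thus sits directly on a reacting atom: C2 takes the new bond to C5, and its neighbour S4 takes the new bond to C8.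

What does this exchange on C2 do to the barrier? For the energies, unless something else is named, barriers are counted from the separated molecules and given in electronic energy, in the gas phase, at ωB97M-V/def2-TZVP//B3LYP-D3(BJ)/def2-SVP. Going from the methoxymethyl member to the cyclopropyl member raises the barrier in electronic energy above the separated molecules at ωB97M-V/def2-TZVP//B3LYP-D3(BJ)/def2-SVP in the gas phase by 1.9 kcal/mol, from 11.9 kcal/mol to 13.8 kcal/mol.

Where on the path do the two saddle points stand? To follow the bonds and atoms from here on, note that bond orders are Wiberg bond orders in the IAO basis and charges are IAO charges, at B3LYP-D3(BJ)/def2-SVP. In the calculation, the transition state is central in both members.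

What charge does C2, the carbon holding the varied group, carry at each saddle point? Here the charge on C2 at the transition state of the methoxymethyl member, -0.10 e, is more negative than that at the transition state of the cyclopropyl member, -0.07 e.

And what of the two new bonds, C5-C2 and C8-S4, and the other reacting atoms? The calculation finds that the two members are about the same in the mean share of their change in bond order that the two forming bonds have made, the charge on C5, the charge on C8, the charge on S4 and the synchronicity, all at the transition state.

Where does each step end, once the bridged products `C[C@]12C=C[C@](C)(O1)[C@](C)(C1CC1)S2` and `COC[C@]1(C)S[C@@]2(C)C=C[C@]1(C)O2` have formed? For these two products, the reaction energy in electronic energy between the separate, relaxed molecules of the two sides at ωB97M-V/def2-TZVP//B3LYP-D3(BJ)/def2-SVP in the gas phase for the cyclopropyl member, -9.0 kcal/mol, is higher than that for the methoxymethyl member, -14.4 kcal/mol.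

How do the two barriers stand at the level used for the geometries? There, the barrier in electronic energy above the separated molecules at B3LYP-D3(BJ)/def2-SVP in the gas phase for the cyclopropyl member, 10.7 kcal/mol, is higher than that for the methoxymethyl member, 7.6 kcal/mol.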